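`Fc1cccc([C:1]#[N+:7][O-:6])c1.COC[C:8]#[CH:4]>>COC[c:8]1[c:1](-c2cccc(F)c2)[n:7][o:6][cH:4]1`

`C[C:1]#[N+:7][O-:6].COC[C:8]#[CH:4]>>COC[c:8]1[c:1](C)[n:7][o:6][cH:4]1`

The two reactions shown share their class: either one, taken from left to right as drawn, is a 1,3-dipolar cycloaddition of a nitrile oxide to an alkyne.

Both reactions have the same alkyne on the left-hand side: its terminal carbon C4 carries a hydrogen, and its inner carbon C8 carries a methoxymethyl group. Beside the alkyne stands a nitrile oxide, `[O-:6][N+:7]#[C:1]c1cccc(F)c1` in the 3-fluorophenyl member and `C[C:1]#[N+:7][O-:6]` in the methyl member. In each, a triple bond links C1 to N7, N7 carries a positive formal charge, and the O6 bonded to it carries a negative one.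

The right-hand side holds one molecule, `COC[c:8]1[cH:4][o:6][n:7][c:1]1-c1cccc(F)c1` in the 3-fluorophenyl member and `COC[c:8]1[cH:4][o:6][n:7][c:1]1C` in the methyl member. Each contains a five-membered isoxazole ring that runs from O6 through N7, C1, C8 and C4 back to O6, and neither formal charge remains.

The right-hand side has two bonds that the left-hand side lacks: C1-C8 and O6-C4. What is gone are the two triple bonds, C1-N7 and C8-C4; each of these atom pairs remains bonded, now within the ring.

The one group that is changed is the substituent on C1, 3-fluorophenyl in one member and methyl in the other. On both sides of each reaction it is bonded directly to C1, an atom whose bonds change. On the left-hand side, N7 is the other neighbour of C1; on the right-hand side, N7 and C8 are its ring neighbours. The fluorine of the 3-fluorophenyl group lies further off, on a meta carbon of the benzene ring.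

Which member has the lower, that is the more negative, reaction energy is said only for differences above 1.0 kcal/mol; only the kind of energy changes; level and medium stay B3LYP-D3(BJ)/def2-SVP and the gas phase; neither kind of energy has structures of its own: structures and harmonic frequencies are those of B3LYP-D3(BJ)/def2-SVP; both reaction energies are defined alike: the difference between the separate, relaxed molecules of the two sides, with the left-hand side subtracted; each free energy is that of ideal gases at 1 atm and 298.15 K; both reactions join two molecules into one; the entropy lost with the free motion of two molecules enters only the free energy, with a plus sign.

In electronic energy the reaction energy of the 3-fluorophenyl member is -83.5 kcal/mol and that of the methyl member -82.2 kcal/mol; the difference comes to 1.3 kcal/mol, and the lower value belongs to the 3-fluorophenyl member.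

In free energy, -64.2 kcal/mol is computed as the reaction energy of the 3-fluorophenyl member, -64.7 kcal/mol as that of the methyl member; the two differ by 0.5 kcal/mol: too close to call.

Subtracting the 3-fluorophenyl member's reaction energy from the methyl member's gives the energy of a formal exchange: the methyl member's reaction forwards, the 3-fluorophenyl member's backwards.

From electronic energy to free energy, +19.3 kcal/mol is the shift of the 3-fluorophenyl member's reaction energy and +17.5 kcal/mol that of the methyl member's; the difference was +1.3 kcal/mol and becomes -0.5 kcal/mol: a change of 1.8 kcal/mol.

For this class the count runs over 245 pairs, which draw on 172 reactions: the median sizes are 17.8 kcal/mol for the shift of a reaction energy and 0.7 kcal/mol for the change of a difference; in eight pairs out of ten the change stays at 1.3 kcal/mol or less; 156 pairs can be ranked in electronic energy, and in free energy the ranking is unchanged in 143, reversed in none and lost, as too close, in 13; this pair was itself counted for the class.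

On a further pair from this class, no correction is applied: the difference in electronic energy is taken over in free energy, and eight times out of ten that misses by 1.3 kcal/mol or less; of the 156 ranked pairs the ranking survives in 143; for a single reaction energy the median shift is 17.8 kcal/mol: at least twice a difference's 0.7 kcal/mol; the 1.3 kcal/mol reflects how the differences scatter, not how accurate the harmonic treatment is.

This pair: a change of 1.8 kcal/mol in the difference, outside the 1.3 kcal/mol that covers eight pairs in ten; the ranking that can be given in electronic energy, with the 3-fluorophenyl member lower, is too close to call in free energy.

How often such an estimate holds was counted on some computed cases of the class; for further cases it may hold less often.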